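Start with which groups sit on the reacting atoms in the reaction as drawn: `Br/[CH:5]=[CH:2]/[CH:1]=[CH2:4].Fc1cc(F)cc(C[CH:9]=[O:7])c1>>Fc1cc(F)cc(C[C@@H:9]2[CH2:4][CH:1]=[CH:2][C@@H:5](Br)[O:7]2)c1`. In the four-carbon chain, C5 carries the bromine and C4 is a bare methylene end, with C1 and C2 between them. In the aldehyde, C9 carries one hydrogen and a methylene group that leads to a benzene ring with two fluorines, and O7 is the carbonyl oxygen.

As drawn, from left to right, this step is a hetero-Diels-Alder reaction of a diene with a heterodienophile.

What has to change? C4-C9 forms and C5-O7 forms, so a six-membered ring closes. C9-O7 drops to a single bond. C4-C1 drops to a single bond, C2-C5 drops to a single bond, and C1-C2 rises to a double bond.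

Where do the geometries come from? The saddle point was located at B3LYP-D3(BJ)/def2-SVP, and there the reacting atoms form a ring of six atoms, with an exo shape. The minima on both sides were optimised at that level too, and every other level you meet here is a single point on those geometries. So you have three questions. How high is the barrier, what is the reaction energy, and how far do these numbers differ from level to level?

Unless the sentence names something else, read every energy as electronic energy at B3LYP-D3(BJ)/def2-SVP in the gas phase and every barrier as measured from the separated molecules. The climb to the saddle point comes out as a barrier of 17.4 kcal/mol above the separated molecules, in electronic energy at B3LYP-D3(BJ)/def2-SVP in the gas phase. The whole step comes with a reaction energy of -35.8 kcal/mol between the separate, relaxed molecules of the two sides, in electronic energy at B3LYP-D3(BJ)/def2-SVP in the gas phase.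

Now take the other levels, name by name and basis set by basis set. What do you get at PBE0-D3(BJ)/def2-SVP? The calculation gives a barrier of 15.5 kcal/mol above the separated molecules, in electronic energy at PBE0-D3(BJ)/def2-SVP//B3LYP-D3(BJ)/def2-SVP in the gas phase. For the whole step you have a reaction energy of -43.3 kcal/mol between the separate, relaxed molecules of the two sides, in electronic energy at PBE0-D3(BJ)/def2-SVP//B3LYP-D3(BJ)/def2-SVP in the gas phase. In electronic energy in the gas phase, the change from B3LYP-D3(BJ)/def2-SVP to PBE0-D3(BJ)/def2-SVP//B3LYP-D3(BJ)/def2-SVP lowers the barrier, counted from the separated molecules, by 1.9 kcal/mol.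

Change only the basis set, and you reach PBE0-D3(BJ)/def2-TZVP. Here the saddle point has a barrier of 18.2 kcal/mol above the separated molecules, in electronic energy at PBE0-D3(BJ)/def2-TZVP//B3LYP-D3(BJ)/def2-SVP in the gas phase. The step as a whole has a reaction energy of -38.0 kcal/mol between the separate, relaxed molecules of the two sides, in electronic energy at PBE0-D3(BJ)/def2-TZVP//B3LYP-D3(BJ)/def2-SVP in the gas phase. In electronic energy in the gas phase, the change from B3LYP-D3(BJ)/def2-SVP to PBE0-D3(BJ)/def2-TZVP//B3LYP-D3(BJ)/def2-SVP moves the barrier, counted from the separated molecules, by 0.8 kcal/mol: the two values count as about the same.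

Next comes another name, M06-2X/def2-TZVP. You now have a barrier of 23.5 kcal/mol above the separated molecules, in electronic energy at M06-2X/def2-TZVP//B3LYP-D3(BJ)/def2-SVP in the gas phase. The two sides stand at a reaction energy of -35.0 kcal/mol between the separate, relaxed molecules of the two sides, in electronic energy at M06-2X/def2-TZVP//B3LYP-D3(BJ)/def2-SVP in the gas phase. In electronic energy in the gas phase, the change from B3LYP-D3(BJ)/def2-SVP to M06-2X/def2-TZVP//B3LYP-D3(BJ)/def2-SVP raises the barrier, counted from the separated molecules, by 6.1 kcal/mol.

And the remaining level, ωB97X-D/def2-TZVP? For the saddle point you get a barrier of 24.5 kcal/mol above the separated molecules, in electronic energy at ωB97X-D/def2-TZVP//B3LYP-D3(BJ)/def2-SVP in the gas phase. The whole step comes with a reaction energy of -33.3 kcal/mol between the separate, relaxed molecules of the two sides, in electronic energy at ωB97X-D/def2-TZVP//B3LYP-D3(BJ)/def2-SVP in the gas phase. In electronic energy in the gas phase, the change from B3LYP-D3(BJ)/def2-SVP to ωB97X-D/def2-TZVP//B3LYP-D3(BJ)/def2-SVP raises the barrier, counted from the separated molecules, by 7.1 kcal/mol.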